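In `COC(OC)[C-:2]([CH:8]=[CH2:3])[N+:7]#[C:1]C>>COC(OC)[C:2]1=[CH:8][CH2:3][C:1](C)=[N:7]1`, the one bond you have to make is C1-C3. As drawn, from left to right, this step is a 1,5-electrocyclisation of a C-vinyl nitrile ylide. And what has to break? The other changes are changes of bond order, and you read them off the reactant. What do you see at C2? It carries the formal negative charge and has three neighbours: the dimethoxymethyl group, N7 with the formal positive charge, and C8 of the vinyl group. C8 is the inner vinyl carbon, and C3 is its methylene end. Where is the other reacting atom? Go from C2 through N7 to C1: N7 is triple-bonded to C1, and C1 bears a methyl group. When C1-C3 forms, C8-C3 drops to a single bond, C2-C8 rises to a double bond, and C1-N7 drops to a double bond. What do you get? A neutral five-membered ring, closed by the new bond: C3 is now a ring methylene, and C1 bears its methyl group and a double bond to N7. B3LYP-D3(BJ)/def2-SVP, gas phase, for energies, geometries and harmonic frequencies alike; in this class one molecule passes through the saddle point, and both barriers count from the reactant at its lowest located minimum. Zero-point energy is what a molecule's vibrations keep at absolute zero; a barrier takes in its change from starting point to saddle point. A correction of -0.5 kcal/mol leads from this step's barrier of 12.3 kcal/mol in electronic energy to 11.8 kcal/mol with zero-point energy. Over 73 counted steps of the class: a median correction of -0.5 kcal/mol, -0.6 kcal/mol to -0.3 kcal/mol for four in five; this step's correction lies inside that range. With 0.5 kcal/mol taken off, the electronic barrier met the barrier with zero-point energy within 0.2 kcal/mol in at least four of five counted steps; the same serves for a further step of the class. For this step the median correction gives 11.8 kcal/mol, the computed barrier 11.8 kcal/mol: a gap of 0.0 kcal/mol, inside the margin.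

How often such an estimate holds was counted on some computed cases of the class; for further cases it may hold less often.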